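In the reactant `CC[C:3](=O)[O:8]/[CH:6]=[N:5]/C`, the carbonyl carbon C3 bears an ethyl group and a single bond to O8. O8 links C3 to C6, a carbon with one hydrogen and a double bond to N5, and N5 carries a methyl group. The product is `CC[C:3](=O)[N:5](C)[CH:6]=[O:8]`. The step drawn here, read from left to right, is a Mumm rearrangement. The reactant is an open chain in which O8 and C6 stand between C3 and N5. The two molecules are isomers, and neither carries a formal charge. The product is an imide: N5 is bonded to three carbons, namely the methyl carbon, the acyl carbon C3 and the formyl carbon C6. N5-C3 is the new bond, and O8-C3 breaks, as C3 passes from O8 to N5 with its ethyl group and carbonyl oxygen. C6-O8 rises to a double bond, and C6-N5 drops to a single bond. The comparison is of electronic energies in the gas phase; reaction energies are differences between the reactant and the product, each at its lowest located minimum; only the level of the energy changes: the geometries are those of B3LYP-D3(BJ)/def2-SVP. For this step the calculation gives a reaction energy of -22.0 kcal/mol at B3LYP-D3(BJ)/def2-SVP and of -19.8 kcal/mol at B3LYP-D3(BJ)/def2-TZVP; that is a shift of +2.2 kcal/mol. For this class (147 counted steps), shifts run from +1.2 kcal/mol to +2.8 kcal/mol in eight cases of ten, with a median of +2.1 kcal/mol; this step is among those counted and lies inside that span. As to a further step of the class, the estimate of the reaction energy at B3LYP-D3(BJ)/def2-TZVP is the value at B3LYP-D3(BJ)/def2-SVP plus 2.1 kcal/mol, allowing 0.9 kcal/mol, as far as that span reaches from the median; what the margin covers is the shift's spread among the counted steps, not the error of either level. Worked on this step, -22.0 kcal/mol plus 2.1 kcal/mol makes -19.9 kcal/mol, against -19.8 kcal/mol at B3LYP-D3(BJ)/def2-TZVP; 0.1 kcal/mol apart, inside the margin.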